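`CC[C:8](C)=[N+:7]=[N-:6].O=[N+]([O-])[CH:9]=[CH2:1]`

On seeing the structures, the forecaster thought of a cycloaddition in which a diazo group adds across a carbon-carbon double bond. As drawn, C8 bears an ethyl and a methyl group and is tied to the two nitrogens N7 and N6. The alkene has a nitro group on C9 and a plain methylene end at C1. The product is a five-membered ring that holds a nitrogen-nitrogen double bond. To fix the names, partner A is `CC[C:8](C)=[N+:7]=[N-:6]`, which bears N6, N7 and C8, and partner B is `[CH2:1]=[CH:9][N+](=O)[O-]`, which bears C1 and C9.

Which bonds must change? C8-C9 forms and N6-C1 forms, and as drawn no bond is broken. The whole reaction is `CC[C:8](C)=[N+:7]=[N-:6].O=[N+]([O-])[CH:9]=[CH2:1]>>CC[C@:8]1(C)[N:7]=[N:6][CH2:1][C@@H:9]1[N+](=O)[O-]`.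

How high should the climb be? The forecaster reasoned that the diazo compound would be an electron-rich dipole with its nucleophilic end at C8. It thought that the two alkyl groups would sharpen this character. The forecaster judged the nitroalkene to be strongly electron-poor, and it thought that the nitro group would draw density chiefly from C1. The pairing at hand joins C8 to C9 and N6 to C1. To the forecaster this pairing would miss the best complement of charges, and it would also set a fully substituted carbon against a substituted one. The forecaster therefore expected a barrier above that of the other pairing. It still expected a moderate value, since it thought the dipole very reactive and the alkene very activated.

How should the saddle point look? The forecaster expected an uneven closure of the ring. It reasoned that the nucleophilic carbon would go in front, so that C8-C9 should be the shorter of the two new contacts. N6-C1 was expected to be the longer one, since the forecaster thought the terminal nitrogen the weaker nucleophile. Both distances should be long, the forecaster argued, as it pictured very reactive dipoles reaching the saddle point with the ring still undeveloped. The transition state was therefore expected to lie early on the way from the complex to the ring.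

Now to the calculation, beginning with geometry. The reacting atoms form a ring of five atoms at the saddle point, and along the path the bonds change in one stage. The optimised saddle point has a C8-C9 distance of 2.33 Å at the transition state. For this carbon-carbon contact, the forecast of 2.30 Å for C8-C9 was 0.03 Å too short, which counts as a hit. At the far end stands a C8-C9 distance of 1.56 Å at the product end of the path.

What of the contact between nitrogen and the methylene carbon? The same structure shows an N6-C1 distance of 2.10 Å at the transition state. The forecast of 2.45 Å for N6-C1 was 0.35 Å too long. The guess that C8-C9 would be the shorter of the two new contacts did not hold. In the finished ring the calculation finds an N6-C1 distance of 1.48 Å at the product end of the path.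

How far have the bonds come? A word on terms is needed here: by bond order is meant the Wiberg bond order in the IAO basis, by charge the IAO charge, at B3LYP-D3(BJ)/def2-SVP. By this count the bond order of C8-C9 at the transition state, 0.28, is smaller than that of N6-C1, 0.40. Set against the whole change, C8-C9 stands at 29% of its change in bond order at the transition state, and N6-C1 stands at 37% of its change in bond order. Further, on average the two forming bonds stand at 33% of their change in bond order. The analysis also yields a synchronicity of 0.87 at the transition state. On the place of the saddle point along the path, the blind forecast that the transition state would be early holds: the saddle point is early.

Which way do the electrons go? For the frontier orbitals, the gap from the HOMO of partner A to the LUMO of partner B at B3LYP-D3(BJ)/def2-SVP, 2.7 eV, is smaller than the gap from the HOMO of partner B to the LUMO of partner A at B3LYP-D3(BJ)/def2-SVP, 7.2 eV. In charge, partner A has given up 0.22 e of charge at the transition state.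

What remains is the energy. As a convention, the level is ωB97M-V/def2-TZVP//B3LYP-D3(BJ)/def2-SVP in the gas phase and the energies are given in free energy (low modes after Grimme, 1 M), unless something else is named; a barrier is counted from the complex of the two partners. Ring closure comes with a reaction energy in free energy (low modes after Grimme, 1 M) between the minima at the two ends of the path at ωB97M-V/def2-TZVP//B3LYP-D3(BJ)/def2-SVP in the gas phase that comes to -31.2 kcal/mol. The climb to the saddle point is a barrier in free energy (low modes after Grimme, 1 M) above the complex of the two partners at ωB97M-V/def2-TZVP//B3LYP-D3(BJ)/def2-SVP in the gas phase that comes to 12.3 kcal/mol. As to that height, the blind forecast of 19.0 kcal/mol for the barrier in free energy (low modes after Grimme, 1 M) above the complex of the two partners at ωB97M-V/def2-TZVP//B3LYP-D3(BJ)/def2-SVP in the gas phase was 6.7 kcal/mol too high.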